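`COC(=O)[C:4](C#N)=[N+:9]=[N-:8].C1COC([C:3]#[N:2])O1`

Notes to self: the ring to look at is the one that the five reacting atoms, C4, N9, N8, N2 and C3, make at the transition state of this step: `COC(=O)[C:4](C#N)=[N+:9]=[N-:8].C1COC([C:3]#[N:2])O1>>COC(=O)[C@:4]1(C#N)[N:9]=[N:8][N:2]=[C:3]1C1OCCO1`.

As drawn, from left to right, this step is a 1,3-dipolar cycloaddition of a diazo compound to a cyano group.

Read the left side. C4 carries the ester group, a cyano group that stays out of the change, and the diazo unit, N9 then N8. In the partner, C3 and N2 are the cyano group, and C3 stands on a ring carbon between two oxygens. On the right, C4 holds the ester group, the cyano group, N9 and C3. So two bonds form: C4-C3 and N8-N2. C4-N9 drops to a single bond, and C3-N2 drops to a double bond. At the saddle point the non-reacting carbonyl group on C4 is s-cis: its oxygen is on the same side of its bond to C4 as the double bond C4-N9.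

The geometries come from B3LYP-D3(BJ)/def2-SVP: the saddle point and the minima on both sides were optimised there, and every other level here is a single point on those geometries. Open questions for later me: how high is the saddle point above the separated molecules, how far does that number differ from level to level, and what sign does the reaction energy take at each level? The setting, unless another is named: electronic energy, B3LYP-D3(BJ)/def2-SVP, the gas phase, with a barrier measured from the separated molecules.

Shifts come ahead of the barriers, each one counted from the geometry's own level. To start, from B3LYP-D3(BJ)/def2-SVP to B3LYP/6-31G(d)//B3LYP-D3(BJ)/def2-SVP the barrier, counted from the separated molecules, rises by 7.6 kcal/mol; both barriers are in electronic energy in the gas phase. Next, from B3LYP-D3(BJ)/def2-SVP to B3LYP-D3(BJ)/6-31G(d)//B3LYP-D3(BJ)/def2-SVP the barrier, counted from the separated molecules, falls by 1.5 kcal/mol; both barriers are in electronic energy in the gas phase. Third in line, from B3LYP-D3(BJ)/def2-SVP to M06-2X/6-31G(d)//B3LYP-D3(BJ)/def2-SVP the barrier, counted from the separated molecules, rises by 2.7 kcal/mol; both barriers are in electronic energy in the gas phase. Last, from B3LYP-D3(BJ)/def2-SVP to PBE0-D3(BJ)/def2-TZVP//B3LYP-D3(BJ)/def2-SVP the barrier, counted from the separated molecules, rises by 3.3 kcal/mol; both barriers are in electronic energy in the gas phase.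

Now the barriers themselves, in that order of levels, with the geometry's own level in front. The barrier in electronic energy above the separated molecules in the gas phase, always with the saddle point and the minima on both sides as optimised at B3LYP-D3(BJ)/def2-SVP, comes to 19.5 kcal/mol at B3LYP-D3(BJ)/def2-SVP, 27.1 kcal/mol at B3LYP/6-31G(d), 18.0 kcal/mol at B3LYP-D3(BJ)/6-31G(d), 22.2 kcal/mol at M06-2X/6-31G(d) and 22.8 kcal/mol at PBE0-D3(BJ)/def2-TZVP.

The two ends of the step get the same walk through the levels. The calculation puts the step itself at a reaction energy of -2.3 kcal/mol at B3LYP-D3(BJ)/def2-SVP in the gas phase, in electronic energy, between the separate, relaxed molecules of the two sides. Next stands a reaction energy of 5.0 kcal/mol at B3LYP/6-31G(d)//B3LYP-D3(BJ)/def2-SVP in the gas phase, in electronic energy, between the separate, relaxed molecules of the two sides. Then comes a reaction energy of -4.9 kcal/mol at B3LYP-D3(BJ)/6-31G(d)//B3LYP-D3(BJ)/def2-SVP in the gas phase, in electronic energy, between the separate, relaxed molecules of the two sides. Beside these goes a reaction energy of -6.0 kcal/mol at M06-2X/6-31G(d)//B3LYP-D3(BJ)/def2-SVP in the gas phase, in electronic energy, between the separate, relaxed molecules of the two sides. The last entry in my notes is a reaction energy of -4.5 kcal/mol at PBE0-D3(BJ)/def2-TZVP//B3LYP-D3(BJ)/def2-SVP in the gas phase, in electronic energy, between the separate, relaxed molecules of the two sides.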